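`CCC[C:9](=O)[O:1]/[C:7](C)=[N:2]/CC>>CCC[C:9](=O)[N:2](CC)[C:7](C)=[O:1]`

`CC/[N:2]=[C:7](\C)[O:1][C:9](=O)C#N>>CC[N:2]([C:7](C)=[O:1])[C:9](=O)C#N`

Taken from left to right as drawn, each of the two reactions is a Mumm rearrangement.

Common to both members: C7 carries a methyl group, N2 an ethyl group, and C9 is a carbonyl carbon. On the left-hand side of each reaction stands one open-chain molecule in which O1 bridges C9 and C7, while N2 is bonded to C7 and to its ethyl group. On the right-hand side stands one open-chain molecule again, now with N2 as the bridge between C7 and C9, so N2 has three carbon neighbours: C7, C9 and the ethyl carbon. O1 is the carbonyl oxygen of C7 there. Bond changes, the same in both members: N2-C9 is the new bond on the right-hand side, and O1-C9 is lost. C7-N2 drops to a single bond, and C7-O1 rises to a double bond. The one group that differs stands on C9: a propyl group in the propyl member, a cyano group in the cyano member. It sits directly on an atom whose bonds change, on both sides: beside O1 on the left-hand side, beside N2 on the right-hand side. Its attached carbon lies three bonds from C7 on each side.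

The same structures, those optimised at B3LYP-D3(BJ)/def2-SVP, are used at both levels; two reaction energies within 1.0 kcal/mol of each other are too close to call; otherwise the more negative one is named as the lower; one definition serves both members: right-hand side less left-hand side, taken between the reactant and the product, each at its lowest located minimum; what is compared throughout is the electronic reaction energy in the gas phase.

The propyl member's reaction energy at B3LYP-D3(BJ)/def2-SVP amounts to -18.9 kcal/mol, the cyano member's to -22.9 kcal/mol; the two differ by 4.0 kcal/mol, with the cyano member the lower.

At ωB97M-V/def2-TZVP the reaction energy of the propyl member is -16.0 kcal/mol and that of the cyano member -20.9 kcal/mol: the cyano member is lower in reaction energy by 4.9 kcal/mol.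

The difference, the cyano member's reaction energy less the propyl member's, is itself a reaction energy: that of a formal exchange, the cyano member's reaction run forwards and the propyl member's run backwards.

Putting ωB97M-V/def2-TZVP in place of B3LYP-D3(BJ)/def2-SVP shifts the propyl member's reaction energy by +2.9 kcal/mol and the cyano member's by +2.0 kcal/mol; the difference between the two changes by 0.9 kcal/mol, from -4.0 kcal/mol to -4.9 kcal/mol.

From 117 reactions of this class 141 pairs were formed and counted: the median sizes are 2.3 kcal/mol for the shift of a reaction energy and 0.6 kcal/mol for the change of a difference; in eight pairs out of ten the change stays at 1.6 kcal/mol or less; a lower member is named at B3LYP-D3(BJ)/def2-SVP in 100 pairs; at ωB97M-V/def2-TZVP that member stays lower in 94, gives way in 1, and the call is too close in 5; this pair was itself counted for the class.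

Looking ahead to the next pair of this class, the difference at B3LYP-D3(BJ)/def2-SVP is kept as the estimate at ωB97M-V/def2-TZVP, with 1.6 kcal/mol either way covering eight cases out of ten; the lower member stays the lower in 94 of 100 pairs that can be ranked; single reaction energies are shifted at least twice as much, 2.3 kcal/mol against 0.6 kcal/mol in the median; whether either level is right in itself, these counts do not say.

For this pair the rule is off by 0.9 kcal/mol, a miss within the 1.6 kcal/mol that covers eight pairs in ten; the ranking is the same both times: the cyano member lies lower at B3LYP-D3(BJ)/def2-SVP and at ωB97M-V/def2-TZVP.

How often such an estimate holds was counted on some computed cases of the class; for further cases it may hold less often.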